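`[H]/N=[CH:2]\[C:8](=C)[CH:6]=[O:7]`

C8, the carbon at the centre of the reactant, bears no hydrogen and three groups as drawn: a terminal methylene group joined to it by a double bond, an aldehyde group made up of C6 and O7, and the imine carbon C2, whose nitrogen carries a hydrogen. The step is `[H]/N=[CH:2]\[C:8](=C)[CH:6]=[O:7]>>[H]/N=[CH:2]\[O:7][CH:6]=[C:8]=C`. What is called its class here: steps of two public data sets, computed anew, whose bonds form, break and change in order between the same elements and in the same pattern as this one's. The reactant is an open chain: neither molecule has a ring as drawn, neither carries a formal charge, and the two are isomers. The aldehyde carbon C6 carries one hydrogen, and O7 is bonded to C6 alone. C2 and O7 are not bonded in the reactant; they are linked through C8 and C6, across three bonds. In this step C8-C2 breaks and C2-O7 forms, and the imine unit passes from carbon to oxygen. C6-O7 drops to a single bond, and C8-C6 rises to a double bond. At the saddle point the reacting atoms C2, C8, C6 and O7 form a ring of four atoms. The imine unit itself takes no part in the bond changes: C2 bears its hydrogen and its double bond to nitrogen on both sides of the arrow, and the terminal methylene group stays doubly bonded to C8. The product is new in two places: O7 now bears C2 and C6, and C8 stands between two double bonds, to C6 and to the methylene carbon, in an allene unit. Gas phase, electronic energies, barriers from the minimum at the reactant end of the path; the geometries come from B3LYP-D3(BJ)/def2-SVP. +0.4 kcal/mol: by so much this step's barrier moves from B3LYP/def2-SVP, 71.6 kcal/mol, to B3LYP-D3(BJ)/def2-SVP, 72.0 kcal/mol. Its class, 241 steps computed alike, has a median of +0.3 kcal/mol for that change, with eight of ten from -0.4 kcal/mol to +0.7 kcal/mol: this step lies inside that span. The class's median move, +0.3 kcal/mol, is small: what counts on a next step of this class computed alike is the allowance: the barrier at B3LYP/def2-SVP with the median added came within 0.7 kcal/mol of the barrier at B3LYP-D3(BJ)/def2-SVP in eight of ten or more of these steps. For this step too the sum came within the allowance: 71.9 kcal/mol, 0.1 kcal/mol from its barrier at B3LYP-D3(BJ)/def2-SVP; with nothing added the two barriers lie 0.4 kcal/mol apart; this step is itself among the 241 steps counted.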